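Start with what sits around the reacting atoms. In `CC(=O)[C:6]#[N+:7][O-:5]` the carbon C6 carries an acetyl group on one side and is triply bonded to N7 on the other; N7 bears the formal positive charge and the terminal oxygen O5 the negative one. In `C[Si](C)(C)[C:2]#[CH:4]` the triple bond runs between C2, which holds the trimethylsilyl group, and C4, which holds only a hydrogen. The product `CC(=O)[c:6]1[n:7][o:5][c:2]([Si](C)(C)C)[cH:4]1` is a ring of five atoms as drawn, with the silyl group on the carbon next to oxygen and the acetyl group on the carbon next to nitrogen.

Two bonds form. C6-C4 is the new carbon-carbon bond, joining the acetyl-bearing carbon to the unsubstituted alkyne end. O5-C2 is the new carbon-oxygen bond, joining the oxide oxygen to the silyl-bearing carbon. The reacting atoms C6, N7, O5, C2 and C4 make up a ring of five atoms at the transition state.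

That leaves several things open. How high is the climb? Where on the path does the top lie? And do the two new bonds close at the same pace, or does one wait for the other?

Some conventions are needed for reading what comes: the charges are IAO charges and the bond orders are of Wiberg's kind, in the IAO basis. For the energies, the level is B3LYP-D3(BJ)/def2-SVP in the gas phase and the energies are given in electronic energy, unless something else is named; a barrier is counted from the complex of the two partners.

Now walk the path from the reactant end. The thing to look at is the gap between the acetyl-bearing carbon and the alkyne hydrogen end, and beside it the gap between the oxygen and the silyl-bearing carbon. In the calculation, 1% into the stretch of the path in which the bonds change, the electronic energy at B3LYP-D3(BJ)/def2-SVP in the gas phase stands at 7.0 kcal/mol above the complex of the two partners; C6-C4 is 2.42 Å long (bond order 0.09), O5-C2 is 2.91 Å long (0.04).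

Where is the top of the hill? The computed path shows that the transition state comes at 16% of the stretch of the path in which the bonds change. The height of that top comes out as a barrier in electronic energy above the complex of the two partners at B3LYP-D3(BJ)/def2-SVP in the gas phase that comes to 9.5 kcal/mol. Single-point energies on the same geometries give a barrier in electronic energy above the complex of the two partners at ωB97M-V/def2-TZVP//B3LYP-D3(BJ)/def2-SVP in the gas phase that comes to 12.4 kcal/mol.

What about the pace of the two closures? As for the sequence, along the path O5-C2 lags behind C6-C4. To put places on that, C6-C4 is half changed at 32% of the stretch of the path in which the bonds change, and O5-C2 is half changed at 65% of that stretch.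

What remains is the product end, where the same two distances can be looked at again, now as ring bonds of the heterocycle. There, 99% into the stretch of the path in which the bonds change, the electronic energy at B3LYP-D3(BJ)/def2-SVP in the gas phase stands at 61.6 kcal/mol below the complex of the two partners; C6-C4 is 1.44 Å long (bond order 1.19), O5-C2 is 1.48 Å long (1.03).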